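`Fc1c(F)c(F)c(N=[C:6]=[N:2]c2c(F)c(F)c(F)c(F)c2F)c(F)c1F.[O:4]=[CH:1][OH:5]`

Take a look at the two molecules before anything else. On one side you have a chain of three atoms, two nitrogens with a carbon between them, and that central carbon is C6. Each nitrogen carries a benzene ring with five fluorine atoms on it, and the two rings are alike. N2 is the nitrogen that carries a label; the other one stays unlabelled. C6 bears no hydrogen and no other group, only its double bonds to the two nitrogens. On the other side stands the acid: C1 carries one hydrogen of its own, a double bond to O4 and a single bond to O5, and O5 holds H5. With those labels in mind, you can read the reaction as drawn: `Fc1c(F)c(F)c(N=[C:6]=[N:2]c2c(F)c(F)c(F)c(F)c2F)c(F)c1F.[O:4]=[CH:1][OH:5]>>Fc1c(F)c(F)c(/N=[C:6](/[NH:2]c2c(F)c(F)c(F)c(F)c2F)[O:4][CH:1]=[O:5])c(F)c1F`.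

As drawn, from left to right, this step is an addition of a carboxylic acid to a carbodiimide over a ring of six, giving the O-acylisourea.

Now compare the two sides atom by atom. H5 sits on O5 on the left and on N2 on the right, so N2-H5 forms and O5-H5 breaks. O4 ends up attached to C6, so C6-O4 forms. In the drawing, N2-C6 drops to a single bond, O4-C1 drops to a single bond, and C1-O5 rises to a double bond.

Two things stay open, and you settle them by walking along the path: where the transition state lies, and how the changing bonds move relative to one another.

We need two conventions for the walk. Unless something else is named, an energy here is an electronic energy at B3LYP-D3(BJ)/def2-SVP in the gas phase and a barrier is counted from the complex of the two partners. Also, by bond order is meant the Wiberg bond order in the IAO basis.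

Keep your eye on three bonds now: N2-H5, C6-O4 and O5-H5. In the calculation, 51% of the way along the stretch of the path in which the bonds change, the electronic energy at B3LYP-D3(BJ)/def2-SVP in the gas phase lies 15.6 kcal/mol above the complex of the two partners; N2-H5 measures 1.52 Å (bond order 0.23), C6-O4 measures 1.97 Å (0.26), O5-H5 measures 1.04 Å (0.62).

Where does the transition state lie? The transition state comes at 62% of the stretch of the path in which the bonds change. How high is that saddle point? The calculation finds a barrier that comes to 17.9 kcal/mol above the complex of the two partners, in electronic energy at B3LYP-D3(BJ)/def2-SVP in the gas phase. Next to it stands a barrier that comes to 19.8 kcal/mol above the complex of the two partners, in electronic energy at ωB97M-V/def2-TZVP//B3LYP-D3(BJ)/def2-SVP in the gas phase.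

How far have the bonds come at the saddle point? Early or late is judged here by the bond orders: on average the three forming and breaking bonds have come 43% of their way at the transition state (early under 40%, late over 60%), which makes it central; the place on the way, in per cent of the stretch, is a second measure. And how do the three bonds compare with one another there? At the transition state, N2-H5, C6-O4 and O5-H5 are about equally far along.

Do N2-H5 and O5-H5 move one after the other, or as a pair? Along the path N2-H5 and O5-H5 change together. Along the path the bonds change in one stage.

Turn now to the other side of the saddle point and look again at the same three bonds, N2-H5, C6-O4 and O5-H5. Here, 98% of the way along the stretch of the path in which the bonds change, the electronic energy at B3LYP-D3(BJ)/def2-SVP in the gas phase lies 0.4 kcal/mol below the complex of the two partners; N2-H5 measures 1.03 Å (bond order 0.78), C6-O4 measures 1.44 Å (0.90), O5-H5 measures 1.68 Å (0.09). The point at 98% of that stretch is not the path's end: its energy stands 5.6 kcal/mol above the minimum at the product end of the path. The step has a -6.0 kcal/mol reaction energy between the minima at the two ends of the path, in electronic energy at B3LYP-D3(BJ)/def2-SVP in the gas phase.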